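Consider the ether `CC(C)(C)O/[CH:5]=[CH:6]/[O:3][CH2:9]/[CH:4]=[CH:2]/C`. Its oxygen O3 links two unsaturated arms. On one side stands C6, doubly bonded to C5, and C5 carries the tert-butoxy group. On the other side stands the methylene carbon C9, attached to C4, and C4 is doubly bonded to C2, which carries the methyl group. Both double bonds are drawn trans. Read along the chain, C5, C6, O3, C9, C4 and C2 make six atoms in a row, with the two substituted carbons at its ends.

Joining those ends gives the rearrangement `CC(C)(C)O/[CH:5]=[CH:6]/[O:3][CH2:9]/[CH:4]=[CH:2]/C>>CC(C)(C)O[C@@H:5]([C@H:2](C)[CH:4]=[CH2:9])[CH:6]=[O:3]`. C5-C2 forms and O3-C9 breaks. C6-O3 rises to a double bond, the aldehyde carbonyl of the product, and C9-C4 rises to a double bond, a terminal vinyl group. C5-C6 drops to a single bond, and C4-C2 drops to a single bond. Both rival paths share this list of changes. They go by the names chair and boat, after the shape of the ring of six reacting atoms at the transition state. The chair path ends at `[CH2:9]=[CH:4][C@@H:2](C)[C@@H:5]([CH:6]=[O:3])OC(C)(C)C` and the boat path at `[CH2:9]=[CH:4][C@@H:2](C)[C@H:5]([CH:6]=[O:3])OC(C)(C)C`, and these two structures differ as drawn in the configuration at C5.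

The forecaster reasoned that the chair would let both end groups sit in pseudo-equatorial positions, with the two fragments staggered. The forecaster thought that the boat would force the two fragments to eclipse each other. It reasoned that an open-chain substrate would offer no ring constraint that could make the boat attractive. It judged that a methyl and a tert-butoxy group would be comfortably accommodated in the chair. The forecaster expected that the chair barrier would lie below the boat barrier by the margin it thought usual for an open-chain case.

What follows is electronic energy at ωB97M-V/def2-TZVP on geometries from B3LYP-D3(BJ)/def2-SVP in the gas phase wherever nothing else is named, with each barrier counted from the reactant at its lowest located minimum. On the order of the two barriers, the blind forecast that the chair path would have the lower barrier holds: the barrier in electronic energy above the reactant at its lowest located minimum at ωB97M-V/def2-TZVP//B3LYP-D3(BJ)/def2-SVP in the gas phase on the chair path, 27.9 kcal/mol, is lower than that on the boat path, 32.7 kcal/mol. The blind forecast of 4.0 kcal/mol for the gap by which the chair path would lie below the other, both barriers taken in electronic energy above the reactant at its lowest located minimum at ωB97M-V/def2-TZVP//B3LYP-D3(BJ)/def2-SVP in the gas phase, came out 0.8 kcal/mol too small, which counts as a hit. Set side by side in the calculation, the barrier in electronic energy above the reactant at its lowest located minimum at ωB97M-V/def2-TZVP//B3LYP-D3(BJ)/def2-SVP in the gas phase of the boat path lies 4.8 kcal/mol above that of the chair path, and the chair path is favoured over the boat path, of the paths computed. Read at the level that supplied the geometries, the barrier in electronic energy above the reactant at its lowest located minimum at B3LYP-D3(BJ)/def2-SVP in the gas phase on the chair path, 21.7 kcal/mol, is lower than that on the boat path, 24.3 kcal/mol. For the two sides of the reaction overall, the reaction energy in electronic energy between the separate, relaxed molecules of the two sides at ωB97M-V/def2-TZVP//B3LYP-D3(BJ)/def2-SVP in the gas phase on the chair path, -18.0 kcal/mol, and that on the boat path, -17.9 kcal/mol, are about the same.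

What do the two saddle points look like? Following each path to its transition state, the calculation arrives at C5-C2 at 2.40 Å and O3-C9 at 2.00 Å at the chair transition state and at C5-C2 at 2.54 Å and O3-C9 at 2.08 Å at the boat transition state. How far has each bond come? By bond order is meant the Wiberg bond order in the IAO basis, at B3LYP-D3(BJ)/def2-SVP. On that measure, C5-C2 has covered 28% of the way to its product bond order at the chair transition state, and O3-C9 has covered 60% of the way to its product bond order. At the chair transition state, C5-C2 is less advanced than O3-C9. On the boat path, C5-C2 has covered 24% of the way to its product bond order at the boat transition state, and O3-C9 has covered 66% of the way to its product bond order. O3-C9 is further along than C5-C2 at the boat transition state. The transition state is central in both paths.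

For the forming bond, C5-C2 at the boat transition state, 2.54 Å, is longer than that bond at the chair transition state, 2.40 Å, and the share of its change in bond order that C5-C2 has made at the chair transition state, 28%, and that at the boat transition state, 24%, are about the same. For the breaking bond, O3-C9 at the boat transition state, 2.08 Å, is longer than that bond at the chair transition state, 2.00 Å, and the share of its change in bond order that O3-C9 has made at the chair transition state, 60%, is smaller than that at the boat transition state, 66%.

And the O3-C9 distance at the transition state, does it go with the barrier?

In this pair the lower barrier in electronic energy above the reactant at its lowest located minimum at ωB97M-V/def2-TZVP//B3LYP-D3(BJ)/def2-SVP in the gas phase goes with the shorter O3-C9 distance at the transition state.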